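Look at what sits on the reacting atoms in `CC/[C:5](C)=[S+:1]/[O-:6].N#C[C:2]#[C:4]C#N>>CC[C@@:5]1(C)[S:1][O:6][C:4](C#N)=[C:2]1C#N`. On the left, C5 carries a methyl and an ethyl group and is double-bonded to S1, which also holds O6. S1 bears the plus charge and O6 the minus charge. On the alkyne, C2 and C4 each carry a cyano group.

The step drawn here, read from left to right, is a 1,3-dipolar cycloaddition of a sulfine (a thiocarbonyl oxide) to an alkyne.

Which bonds must change? Two bonds form, C5-C2 and O6-C4, and they close a ring of five atoms: S1, O6, C4, C2 and C5. C5-S1 drops to a single bond, and C2-C4 drops to a double bond.

What would you expect from these structures alone? The forecaster reasoned that the two cyano groups would make the alkyne strongly electron-poor. It reasoned that the sulfine should donate into the empty pi orbital of the alkyne at small cost. The barrier should therefore stay clearly under that of an unactivated alkyne.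

And the reaction energy? The forecaster reasoned that two new sigma bonds would replace the alkyne pi bond and the carbon-sulfur pi bond. It expected the weak sulfur-oxygen single bond in the new ring to temper that gain. The forecaster concluded that the step would still run downhill.

Now, the word barrier can stand for several numbers at one saddle point, so you fix the convention first. Unless something else is named, an energy here is an electronic energy at ωB97M-V/def2-TZVP on geometries from B3LYP-D3(BJ)/def2-SVP in the gas phase, and a barrier is counted from the separated molecules.

How high is the climb, then? The calculation arrives at a barrier in electronic energy above the separated molecules at ωB97M-V/def2-TZVP//B3LYP-D3(BJ)/def2-SVP in the gas phase that comes to 16.2 kcal/mol. The blind forecast of 12.0 kcal/mol for the barrier in electronic energy above the separated molecules at ωB97M-V/def2-TZVP//B3LYP-D3(BJ)/def2-SVP in the gas phase lies 4.2 kcal/mol under the calculated value.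

Does that figure stay put when the method changes? Keep the geometries and vary the level, and the barrier in electronic energy above the separated molecules in the gas phase, always with the saddle point and the minima on both sides as optimised at B3LYP-D3(BJ)/def2-SVP, comes to 6.9 kcal/mol at B3LYP-D3(BJ)/def2-SVP, 5.5 kcal/mol at PBE0-D3(BJ)/def2-SVP, 14.1 kcal/mol at ωB97X-D/6-311+G(d,p) and 16.2 kcal/mol at ωB97M-V/def2-TZVP.

Now measure two of these against the level that made the geometries. In electronic energy in the gas phase, the change from B3LYP-D3(BJ)/def2-SVP to PBE0-D3(BJ)/def2-SVP//B3LYP-D3(BJ)/def2-SVP lowers the barrier, counted from the separated molecules, by 1.4 kcal/mol. In electronic energy in the gas phase, the change from B3LYP-D3(BJ)/def2-SVP to ωB97X-D/6-311+G(d,p)//B3LYP-D3(BJ)/def2-SVP raises the barrier, counted from the separated molecules, by 7.2 kcal/mol.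

What happens when you surround the molecules with a solvent model? Going from the gas phase to a conductor-like polarizable continuum model of acetonitrile at B3LYP-D3(BJ)/def2-SVP, in electronic energy, moves the barrier, counted from the separated molecules, by 0.1 kcal/mol, which counts as about the same, and going from the gas phase to the SMD (solvation model based on density) continuum model of acetonitrile at B3LYP-D3(BJ)/def2-SVP, in electronic energy, moves the barrier, counted from the separated molecules, by 0.2 kcal/mol, which counts as about the same. Now swap the solvent: going from the gas phase to a conductor-like polarizable continuum model of toluene at B3LYP-D3(BJ)/def2-SVP, in electronic energy, moves the barrier, counted from the separated molecules, by 0.0 kcal/mol, which counts as about the same, and going from the gas phase to the SMD (solvation model based on density) continuum model of toluene at B3LYP-D3(BJ)/def2-SVP, in electronic energy, moves the barrier, counted from the separated molecules, by 0.7 kcal/mol, which counts as about the same.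

Where does the step lead? The geometry's level yields a -49.5 kcal/mol reaction energy in electronic energy between the minima at the two ends of the path at B3LYP-D3(BJ)/def2-SVP in the gas phase. The path ends on a -47.1 kcal/mol reaction energy in electronic energy between the minima at the two ends of the path at ωB97M-V/def2-TZVP//B3LYP-D3(BJ)/def2-SVP in the gas phase. The separated molecules give a -52.4 kcal/mol reaction energy in electronic energy between the separate, relaxed molecules of the two sides at ωB97M-V/def2-TZVP//B3LYP-D3(BJ)/def2-SVP in the gas phase. The blind forecast of -38.0 kcal/mol for the reaction energy in electronic energy between the separate, relaxed molecules of the two sides at ωB97M-V/def2-TZVP//B3LYP-D3(BJ)/def2-SVP in the gas phase lies 14.4 kcal/mol over the calculated value.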